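Bonds to make and break in `C[Si](C)(C)[C:9]1=[C:3](C(F)(F)F)[CH2:1][C:4](=[O:6])[CH2:5]1>>C[Si](C)(C)[C:9]([C:3](C(F)(F)F)=[CH2:1])=[CH2:5].[C-:4]#[O+:6]`: that is where these notes start. The step drawn here, read from left to right, is a cheletropic loss of carbon monoxide from a cyclic ketone to a diene.

The reactant `C[Si](C)(C)[C:9]1=[C:3](C(F)(F)F)[CH2:1][C:4](=[O:6])[CH2:5]1` is a five-membered ring of carbon atoms, running C9, C3, C1, C4, C5 and back to C9. C4 is the ketone carbon and O6 its oxygen. C4 has a methylene carbon on each side, C1 and C5, each with two hydrogens. The ring's carbon-carbon double bond lies between C3 and C9, opposite C4. C3 carries the trifluoromethyl group and is bonded to C1. C9 carries the trimethylsilyl group and is bonded to C5. Those two groups stand on neighbouring ring carbons, and the methylene carbons bear no substituent. C4 bears O6 and its two ring neighbours and nothing else.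

Two bonds break, C1-C4 and C5-C4, and both are ring bonds at the ketone carbon. No pair of atoms that was apart in the reactant gets a new bond. None of the bonds to silicon, fluorine or hydrogen changes either. The ring is gone in the diene `[CH2:1]=[C:3]([C:9](=[CH2:5])[Si](C)(C)C)C(F)(F)F`: C1-C3 rises to a double bond, C9-C5 rises to a double bond, and C3-C9 drops to a single bond. That makes C1 and C5 the two methylene ends of an open chain. C4 and O6 leave as carbon monoxide, `[C-]#[O+]`, where the bond that was a double bond in the ketone is drawn as a triple bond, with formal charges on both atoms.

On geometries from B3LYP-D3(BJ)/def2-SVP throughout: electronic energies in the gas phase, with barriers from the reactant at its lowest located minimum. This step's barrier reads 53.8 kcal/mol at M06-2X/def2-TZVP and 56.6 kcal/mol at ωB97M-V/def2-TZVP, a move by +2.8 kcal/mol. In its class, 378 steps computed alike, the same change comes to +2.4 kcal/mol in the median and to between +2.0 kcal/mol and +2.7 kcal/mol in eight of ten: this step lies over the upper end of that span. For a next step of this class computed alike: add the class's median to the barrier at M06-2X/def2-TZVP and allow for 0.4 kcal/mol: so near the sum came to the barrier at ωB97M-V/def2-TZVP in eight of ten or more of these steps. On this step itself 53.8 kcal/mol with the median added gives 56.2 kcal/mol, 0.4 kcal/mol from the 56.6 kcal/mol at ωB97M-V/def2-TZVP: within that allowance.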